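In the ylide of `Fc1ccc([C:3]#[N+:9][CH2-:2])cc1.C[C:8]#[C:4]c1ccco1>>C[C:8]1=[C:4](c2ccco2)[C:3](c2ccc(F)cc2)=[N:9][CH2:2]1`, a para-fluorophenyl group sits on C3 and a methylene end, C2, lies on the other side of N9, while in the alkyne a furan ring sits on C4 and a methyl group on C8. As drawn, from left to right, this step is a 1,3-dipolar cycloaddition of a nitrile ylide to an alkyne.

The ylide is the three-atom chain C3, N9, C2. A triple bond joins C3 to N9, N9 carries the formal positive charge, and C2, with its two hydrogens, carries the formal negative charge. The two ends of the chain, C3 and C2, are the carbons that react, and N9 stands between them. The fluorine lies para to C3 on the benzene ring. The alkyne is an unsymmetrical one: its triple bond C4-C8 has a different substituent on each carbon, and the furan ring is attached to C4 through the ring carbon next to its oxygen. Two bonds form. C3-C4 links the aryl-bearing end of the ylide to the furan-bearing alkyne carbon, and C2-C8 links the methylene end to the methyl-bearing alkyne carbon. C4-C8 drops to a double bond. What is new in the product is a five-membered ring of four carbons and one nitrogen, which holds a carbon-nitrogen double bond where the ylide had its triple bond and carries no formal charge.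

In this class two molecules meet at the saddle point; its barriers here are measured from the separated molecules, at B3LYP-D3(BJ)/def2-SVP, gas phase, on that level's own geometries and harmonic frequencies. To the electronic barrier is added the change in zero-point energy, the energy that a molecule's vibrations keep even at absolute zero. This step's barrier: 5.4 kcal/mol in electronic energy, 6.3 kcal/mol with zero-point energy; the correction is +0.9 kcal/mol. +0.9 kcal/mol is the median correction over 167 of the class's steps, and +0.5 kcal/mol to +1.2 kcal/mol holds four in five of them; the step told here lies inside that range. With 0.9 kcal/mol added, the electronic barrier met the barrier with zero-point energy within 0.4 kcal/mol in at least four of five counted steps; the same serves for a further step of the class. Applied here the rule yields 6.3 kcal/mol, the calculation 6.3 kcal/mol; that leaves 0.0 kcal/mol, which is inside the margin.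

How often such an estimate holds was counted on some computed cases of the class; for further cases it may hold less often.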